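`O=[N+]([O-])c1cccc([N:9]=[N+:5]=[N-:4])c1.C[C:2]#[CH:6]`

Student: How does this azide join the alkyne, bond by bond?

Tutor: Two bonds have to be made, N9-C2 and N4-C6, and you can see both of them in the reaction as drawn, `O=[N+]([O-])c1cccc([N:9]=[N+:5]=[N-:4])c1.C[C:2]#[CH:6]>>C[c:2]1[n:9](-c2cccc([N+](=O)[O-])c2)[n:5][n:4][cH:6]1`. Start with the azide, `[N-:4]=[N+:5]=[N:9]c1cccc([N+](=O)[O-])c1`. N9 is the atom that carries the benzene ring, and that ring has a nitro group in the meta position. N9 is joined to N5, which bears the formal positive charge, and N5 is joined to N4, the end atom, which bears the formal negative charge. Both N9-N5 and N5-N4 are drawn as double bonds. Now the partner, `[CH:6]#[C:2]C`. C2 carries the methyl group, C6 carries a hydrogen, and C2-C6 is drawn as a triple bond. Then the product, `C[c:2]1[cH:6][n:4][n:5][n:9]1-c1cccc([N+](=O)[O-])c1`. Here N9, N5, N4, C6 and C2 stand in one five-membered ring. C2, with its methyl group, is bonded to N9, and C6, with its hydrogen, is bonded to N4.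

As drawn, from left to right, this step is a 1,3-dipolar cycloaddition of an azide to an alkyne.

Two matters are open, and we shall take each as the path reaches it: where the transition state lies, and how high the barrier stands. To read the numbers you need two conventions. Energies are given in electronic energy at B3LYP-D3(BJ)/def2-SVP in the gas phase, unless something else is named, and a barrier is counted from the complex of the two partners. Likewise, the charges are IAO charges and the bond orders are of Wiberg's kind, in the IAO basis. Along the path the bonds change in one stage.

Now walk from the reactant end towards the product end, keeping your eye on N9 with C2 and on N4 with C6. Where does the transition state lie? The transition state lies at 28% of the stretch of the path in which the bonds change. The atoms to look at there are the same two pairs. At 28% of the stretch of the path in which the bonds change the electronic energy at B3LYP-D3(BJ)/def2-SVP in the gas phase is 19.4 kcal/mol above the complex of the two partners, with N9-C2 at 2.33 Å (bond order 0.22), N4-C6 at 2.05 Å (0.36).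

How high is the barrier? In the calculation it comes out as a 19.4 kcal/mol barrier in electronic energy above the complex of the two partners at B3LYP-D3(BJ)/def2-SVP in the gas phase. Beside it stands a 24.6 kcal/mol barrier in electronic energy above the complex of the two partners at ωB97M-V/def2-TZVP//B3LYP-D3(BJ)/def2-SVP in the gas phase.

How far have the two forming bonds come at that saddle point? The two forming bonds have made 23% of their change in bond order at the transition state, on average: by that measure (under 40% early, over 60% late) it is early; where it lies on the way, in per cent of the stretch, is another measure.

Walk on and look again at N9-C2 and N4-C6. At 97% of the stretch of the path in which the bonds change the electronic energy at B3LYP-D3(BJ)/def2-SVP in the gas phase is 48.5 kcal/mol below the complex of the two partners, with N9-C2 at 1.51 Å (bond order 1.11), N4-C6 at 1.38 Å (1.28). Note that the point at 97% of that stretch is not the path's end: its energy stands 15.2 kcal/mol above the minimum at the product end of the path. For the whole step the calculation finds a reaction energy of -63.7 kcal/mol in electronic energy between the minima at the two ends of the path at B3LYP-D3(BJ)/def2-SVP in the gas phase.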